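We draw the step on the board and read it from left to right: `[C@@H]1(CO)[C@@H](O)[C@H](CN1Cc1cccc2c(N)nc[n:4]c12)O.[CH2:6](C=C)[Br:3]>>C1[C@H](O)[C@@H]([C@H](N1Cc1cccc2c1[n+:4]([CH2:6]C=C)cnc2N)CO)O.[Br-:3]`. From these structures alone, the forecaster reasoned that the neutral ring nitrogen N4 should attack the allylic carbon C6 from the back while bromide leaves. The step is a displacement of halide from an alkyl halide by the ring nitrogen of a pyridine-type ring. We call the partner bearing N4 the substrate and the partner bearing C6 and Br3 the allyl bromide. Between the two sides N4-C6 forms and C6-Br3 breaks.

Let us stay with the forecast for a moment. The forecaster reasoned that charges would separate as bromide departed, and it reasoned that nothing would shelter the developing ion pair. That should push the barrier up. Several features should pull it back down. The forecaster argued that the amino group would push electron density through the ring onto N4. The neighbouring pi system of the allyl group should stabilise the reacting carbon, and bromide should be a good leaving group. The hydroxyl groups might reach the departing bromide and hold it, which would offset much of the penalty for separating charge. Against this, the forecaster judged that the benzylic substituent beside N4 would obstruct the approach of C6.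

The forecaster concluded with one figure for the barrier and one for each changing bond. The forecaster reasoned that charge separation would require bromide to be far out at the saddle point, so the carbon-bromine bond should be stretched well beyond its normal length. The forecaster expected the forming N4-C6 bond to be fairly short, and it reasoned that the obstruction would keep that bond from getting much shorter.

Now we turn to the numbers. The origin of both energies and geometries is OrbMol v2, a neural network potential. Gas-phase electronic energy is meant, measured from the complex of both partners, unless noted. How high is the saddle point? The calculation gives the step a 28.4 kcal/mol barrier; the blind guess of 19.0 kcal/mol for the barrier was 9.4 kcal/mol too low. The path began from one starting conformer.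

Next we look at the two bonds. GFN2-xTB provided charges and Wiberg bond orders. At the saddle point we read N4-C6 with a bond order of 0.38 in the transition state and C6-Br3 with a bond order of 0.39. Then the two partners: the substrate has given up charge at the transition state, and the allyl bromide has taken up charge at the transition state.

That leaves the lengths, and we take N4-C6 next. On the product side we find N4-C6 of length 1.49 Å at the path's end. At the saddle point the computed structure shows N4-C6 measuring 1.98 Å at the transition state; the guess of 2.05 Å for N4-C6 was 0.07 Å too long.

We turn to C6-Br3. The reactant side has a C6-Br3 distance of 1.96 Å at the reactant end of the path. The computed saddle point shows a C6-Br3 separation of 2.63 Å in the transition state; the guess of 2.52 Å for C6-Br3 was 0.11 Å too short. The potential approximates ωB97M-V with def2-TZVPD.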